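`COC[C@@H:7]([CH3:1])[O:3][C:8](SC)=[S:2]`

Bonds to make and break: H1-S2 has to form, and H1-C1 and C7-O3 have to break, in `COC[C@@H:7]([CH3:1])[O:3][C:8](SC)=[S:2]>>COC[CH:7]=[CH2:1].CS[C:8](=[O:3])[SH:2]`. The step drawn here, read from left to right, is a Chugaev elimination. The left side is one molecule, `COC[C@@H:7]([CH3:1])[O:3][C:8](=[S:2])SC`, a dithiocarbonate ester. Its oxygen O3 links C7 to the thiocarbonyl carbon C8, and C8 also carries the double-bonded sulfur S2 and a methylthio group. C7 is a stereocentre bearing O3, one hydrogen, a methoxymethyl group and the methyl carbon C1. H1 is one of the three hydrogens on C1. The right side is two molecules. The first, `[CH2:1]=[CH:7]COC`, is an alkene ether: C1 is its methylene end, and C7 is the alkene carbon with one hydrogen and the methoxymethyl group. The second, `CS[C:8](=[O:3])[SH:2]`, has C8 bonded to O3, S2 and the methylthio group, with the former H1 on S2 as a thiol hydrogen. H1 passes from C1 to S2, and C7-O3 is lost. C1-C7 rises to a double bond, O3-C8 rises to a double bond, and C8-S2 drops to a single bond. At the transition state, the reacting atoms H1, C1, C7, O3, C8 and S2 form a ring of six atoms. Only the level of the energy changes: the geometries are those of B3LYP-D3(BJ)/def2-SVP; each reaction energy is taken between the separate, relaxed molecules of the two sides; the comparison is of electronic energies in the gas phase. The reaction energy of this step is 18.6 kcal/mol at B3LYP-D3(BJ)/def2-SVP, 12.8 kcal/mol at B3LYP-D3(BJ)/def2-TZVP; the shift is -5.8 kcal/mol. In this class, with 148 steps counted, the shift has a median of -5.9 kcal/mol, eight of ten from -7.3 kcal/mol to -5.0 kcal/mol; this step is among those counted and lies inside that span. For a further step in this class, its reaction energy at B3LYP-D3(BJ)/def2-SVP less 5.9 kcal/mol stands for the one at B3LYP-D3(BJ)/def2-TZVP, usually to within 1.4 kcal/mol, that span's farthest reach from its median; the margin is on the shift between the two levels alone, not on how accurate either level is. This step by the rule: 18.6 kcal/mol less 5.9 kcal/mol comes to 12.7 kcal/mol; at B3LYP-D3(BJ)/def2-TZVP the calculation gives 12.8 kcal/mol, a gap of 0.1 kcal/mol, inside the margin.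

How often such an estimate holds was counted on some computed cases of the class; for further cases it may hold less often.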